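`c1ccc(O/[CH:8]=[CH:7]/[O:5][CH2:6][C:4]#[CH:3])cc1>>c1ccc(O[C@@H:8]([CH:3]=[C:4]=[CH2:6])[CH:7]=[O:5])cc1`

`O=[N+]([O-])c1ccc(/[CH:8]=[CH:7]/[O:5][CH2:6][C:4]#[CH:3])cc1>>O=[N+]([O-])c1ccc([C@H:8]([CH:3]=[C:4]=[CH2:6])[CH:7]=[O:5])cc1`

Each of the two reactions drawn here, read from left to right, is a propargyl Claisen-type [3,3]-sigmatropic rearrangement to an allene.

Single change between the two: the group on C8. The phenoxy member has a phenoxy group there, bonded to C8 through its oxygen. The 4-nitrophenyl member has a benzene ring bonded to C8 directly through a ring carbon, with the nitro group on the ring carbon opposite. The rest of the skeleton is the same in both. C8 is double-bonded to C7, C7 is bonded to O5, O5 to the methylene carbon C6, and C6 to C4, which is triple-bonded to the terminal carbon C3. Each reactant is a propargyl vinyl ether, then, with the vinyl end substituted at C8. Bond changes, the same for both: C8-C3 forms and O5-C6 breaks. Drawn orders change too: C7-O5 rises to a double bond, C6-C4 rises to a double bond, C8-C7 drops to a single bond, and C4-C3 goes from triple to double. At the transition state, C3, C4, C6, O5, C7 and C8 make up a ring of six atoms. Note the position: the changed group sits directly on C8, an atom that gains a bond. Products: each is an aldehyde, with C7 as the carbonyl carbon and O5 as its oxygen. C8 carries a hydrogen, the group, C7 and C3, and C3, C4 and C6 make up the allene, with C6 as its methylene end.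

At 1.0 kcal/mol or less a gap counts as too close to call; one set of geometries, from B3LYP-D3(BJ)/def2-SVP, serves both kinds of energy, and the harmonic frequencies come from there too; either member's barrier starts from the reactant at its lowest located minimum; the level B3LYP-D3(BJ)/def2-SVP and the gas phase hold for every barrier here; a free energy here means 298.15 K and an ideal gas at 1 atm for every molecule.

In electronic energy the calculation gives 24.0 kcal/mol for the phenoxy member and 27.6 kcal/mol for the 4-nitrophenyl member; the phenoxy member's is the lower by 3.6 kcal/mol.

The phenoxy member's barrier stands at 23.1 kcal/mol and the 4-nitrophenyl member's at 26.5 kcal/mol in free energy; the phenoxy member's is the lower by 3.4 kcal/mol.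

Going from electronic energy to free energy, the barrier of the phenoxy member moves by -0.9 kcal/mol, that of the 4-nitrophenyl member by -1.1 kcal/mol; with its sign, as the 4-nitrophenyl member's barrier less the phenoxy member's, the gap reads +3.6 kcal/mol and then +3.4 kcal/mol: a move of 0.2 kcal/mol.

Taking the counted pairs of the class together, 79 pairs of 54 reactions, a single barrier moves by a median of 1.0 kcal/mol, the gap of a pair by a median of 0.5 kcal/mol, signs left aside; eight of ten gaps keep within 1.0 kcal/mol; counted over the 64 pairs whose gap is called in electronic energy: the same order in free energy in 62, the other order in none, too close to call in 2; this pair is one of those counted.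

With a further pair of the class in view, the gap in free energy is usually found within 1.0 kcal/mol of the gap in electronic energy; a barrier by itself moves by 1.0 kcal/mol in the median, at least twice as far as a gap (0.5 kcal/mol); the 1.0 kcal/mol comes from the spread of the gaps' moves and holds nothing of the error of the harmonic treatment.

This pair's own move of the gap, 0.2 kcal/mol, lies within the 1.0 kcal/mol of eight in ten; and the order stands: the lower barrier is the phenoxy member's in electronic energy and in free energy.

How often such an estimate holds was counted on some computed cases of the class; for further cases it may hold less often.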